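The forecaster saw two drawn reactants, `C[C:2]#[C:8]C` and `C[N:7](O)[C:4](N)=O`, the drawn product `C/[C:2](=[C:8](\C)[C:4](N)=O)[N:7](C)O`, and the list of bonds that change. It saw no geometry, no energy and no bond order. The drawings themselves say this much. In the reactants C2 and C8 share a triple bond, and each bears a methyl group. N7 carries a methyl group and a hydroxy group and is bonded to the carbonyl carbon C4, which also bears an amino group. In the product N7 sits on C2 and C4 sits on C8. Thus C4-C8 forms, N7-C2 forms, N7-C4 breaks, and C8-C2 drops to a double bond. The four reacting atoms close a ring of four at the transition state.

The forecaster reasoned that a four-centre addition of a sigma bond to a pi bond is poorly allowed by orbital symmetry and should cost much energy. It argued that the alkyne carries only two methyl groups and no acceptor, so that it should be a poor electrophile toward N7. The forecaster thought the lone pair on N7 to be tied up in conjugation with the carbonyl group, and it thought that the hydroxy group would reduce this conjugation somewhat and weaken N7-C4. From these points the forecaster expected a very high barrier. For the geometry, the forecaster reasoned that the nitrogen must give up one partner while gaining the other. The breaking bond N7-C4 should therefore be substantially stretched from its amide length, and the forming bond N7-C2 should be partly made, with the same length guessed for both. The forecaster pictured both distances roughly between bonded and non-bonded values and the alkyne strongly bent, and it judged on this ground that the transition state would be central.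

The RGD1 data set reports no path followed from this saddle point at a DFT level; it assigned the saddle point to this reaction with a trained classifier. The saddle point and the energies are the set's: electronic energies at B3LYP-D3/TZVP in the gas phase, each side as the set optimised it, each molecule on its own. Ours, at B3LYP-D3(BJ)/def2-SVP on the set's geometries, are the bond orders (Wiberg, IAO basis) and the IAO charges.

The geometry of the four-membered ring comes before the energies. On the side of the ring where nitrogen meets the alkyne, the optimised saddle point has an N7-C2 distance of 2.10 Å at the transition state. For this forming bond, the forecast of 1.95 Å for N7-C2 came out 0.15 Å too short, which counts as a hit. The bond that nitrogen gives up is the next question, and here the structure shows an N7-C4 distance of 1.57 Å. The forecast of 1.95 Å for N7-C4 came out 0.38 Å too long. The remaining new bond of the ring appears with a C4-C8 distance of 1.88 Å.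

Bond orders tell how far each change has come in this one picture. For the carbon-carbon bond, C4-C8 stands at 48% of its change in bond order. For the two bonds at nitrogen, N7-C2 stands at 29% of its change in bond order, and N7-C4 stands at 32% of its change in bond order. The former triple bond appears as C8-C2 with a bond order of 2.19. Over the set, on average the three forming and breaking bonds stand at 36% of their change in bond order. As to where the saddle point lies between the two sides, the blind forecast that the transition state would be central does not hold: the saddle point is early.

The energies close the account. The data set's energies for the two sides give a reaction energy of -26.4 kcal/mol. For the way back there is a 75.9 kcal/mol reverse barrier above the product. In the forward direction the calculation finds a 49.5 kcal/mol barrier above the separate reactants. On this height, the blind forecast of 65.0 kcal/mol for the barrier came out 15.5 kcal/mol too high.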